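Let us start at the reacting atoms of `CC[CH:8]=[N+:2]=[N-:4].CC[C:9]#[C:6]C>>CC[C@@H:8]1[N:2]=[N:4][C:6](C)=[C:9]1CC`. C8 carries an ethyl group and one hydrogen, and it is bonded to N2, the central nitrogen of the diazo group, which has the formal positive charge. N4, at the end of that group, has the formal negative charge. In the alkyne, C9 bears an ethyl group and C6 bears a methyl group.

Now we look across to the right-hand side. C8-C9 and N4-C6 are new bonds, and a ring of five atoms closes as drawn. C8-N2 drops to a single bond. C9-C6, a triple bond on the left, is a double bond on the right.

As drawn, from left to right, this step is a 1,3-dipolar cycloaddition of a diazo compound to an alkyne.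

At the saddle point the reacting atoms form a ring of five atoms: C8, N2, N4, C6 and C9. We have that saddle point and the minima on both sides optimised at B3LYP-D3(BJ)/def2-SVP, and those geometries stay on the board for all that comes next. Two questions are open. How high is the barrier at the geometry's own level? And how far does that number differ when other levels are applied as single points to the same structures?

We fix our terms before we write down any energy. The setting, unless another is named: electronic energy, B3LYP-D3(BJ)/def2-SVP, the gas phase, with a barrier measured from the separated molecules.

The calculation gives a barrier that comes to 13.7 kcal/mol in electronic energy above the separated molecules at B3LYP-D3(BJ)/def2-SVP in the gas phase. For the step from left to right it gives a reaction energy that comes to -55.7 kcal/mol in electronic energy between the separate, relaxed molecules of the two sides at B3LYP-D3(BJ)/def2-SVP in the gas phase.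

We take M06-2X/6-311+G(d,p) next, as a single point on those structures. Now the board carries a barrier that comes to 16.8 kcal/mol in electronic energy above the separated molecules at M06-2X/6-311+G(d,p)//B3LYP-D3(BJ)/def2-SVP in the gas phase. With B3LYP-D3(BJ)/def2-SVP as the reference, M06-2X/6-311+G(d,p)//B3LYP-D3(BJ)/def2-SVP gives a barrier, counted from the separated molecules, that is 3.1 kcal/mol higher, in electronic energy in the gas phase. The two sides of the step are separated by a reaction energy that comes to -56.5 kcal/mol in electronic energy between the separate, relaxed molecules of the two sides at M06-2X/6-311+G(d,p)//B3LYP-D3(BJ)/def2-SVP in the gas phase.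

Then comes PBE0-D3(BJ)/def2-TZVP, again a single point on the same structures. We write down a barrier that comes to 15.2 kcal/mol in electronic energy above the separated molecules at PBE0-D3(BJ)/def2-TZVP//B3LYP-D3(BJ)/def2-SVP in the gas phase. With B3LYP-D3(BJ)/def2-SVP as the reference, PBE0-D3(BJ)/def2-TZVP//B3LYP-D3(BJ)/def2-SVP gives a barrier, counted from the separated molecules, that is 1.5 kcal/mol higher, in electronic energy in the gas phase. Last on the board goes a reaction energy that comes to -60.5 kcal/mol in electronic energy between the separate, relaxed molecules of the two sides at PBE0-D3(BJ)/def2-TZVP//B3LYP-D3(BJ)/def2-SVP in the gas phase.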